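Student: In `O=C(C(F)(F)F)[C@H:4]1C[CH:6]=[CH:2][CH:9]=[CH:7]1>>O=C(C(F)(F)F)[C:4]1=[CH:7][CH:9]=[CH:2][CH2:6]C1`, how does H4 get from C4 to C6, and what does the trip cost?

Tutor: Start with what the drawing shows. The reactant `O=C([C@@H:4]1[CH:7]=[CH:9][CH:2]=[CH:6]C1)C(F)(F)F` is a six-membered carbon ring. C4 is a saturated ring carbon that carries H4 and, outside the ring, a carbonyl group whose other side bears a trifluoromethyl group. On one side C4 is joined to C7, and from there a chain of four carbons runs C7, C9, C2, C6, drawn with double bonds at both ends of it. On the other side of C4 stands a methylene group, which links it to C6. In the product `O=C([C:4]1=[CH:7][CH:9]=[CH:2][CH2:6]C1)C(F)(F)F` the hydrogen stands on C6. H4-C4 breaks. H4-C6 forms. C4-C7 rises to a double bond, C7-C9 drops to a single bond, C9-C2 rises to a double bond, and C2-C6 drops to a single bond. In the product, then, the carbonyl carbon is attached directly to a doubly bonded ring carbon.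

What would one expect without a computer? A forecaster who saw only the structures pictured a pericyclic shift in which the hydrogen would be bonded partly to both carbons at the top of the climb. The forecaster reasoned that the hydrogen would never be free, so no intermediate could appear and the path should run in one stage. It reasoned that a hydrogen shared in this way should lose the old bond and gain the new one together. The forecaster thought the acyl group would weaken the bond to H4 and would stabilise the product through conjugation. It expected this to take something off the barrier of an unsubstituted ring of this kind. It also thought a more stable product might pull the transition state toward the reactant, but it judged that the pericyclic geometry would keep it in the middle.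

Now walk along the computed path. Two conventions come before any number: energies are given in electronic energy at B3LYP-D3(BJ)/def2-SVP in the gas phase, unless something else is named, and a barrier is counted from the minimum at the reactant end of the path, and by bond order is meant the Wiberg bond order in the IAO basis, by charge the IAO charge. Look at H4 and its two carbon partners near the reactant end: 7% into the stretch of the path in which the bonds change, the electronic energy at B3LYP-D3(BJ)/def2-SVP in the gas phase stands at 15.7 kcal/mol above the minimum at the reactant end of the path; H4-C6 is 2.10 Å long (bond order 0.04), H4-C4 is 1.13 Å long (0.82). Next, keep your eye on the same two distances near the product end: 93% into that stretch the energy stands at 13.1 kcal/mol; H4-C6 is 1.14 Å long (bond order 0.85), H4-C4 is 2.00 Å long (0.05).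

Between these points stands the top. Where is it? The transition state lies at 52% of the stretch of the path in which the bonds change. The climb to it comes out as a barrier of 37.2 kcal/mol in electronic energy above the minimum at the reactant end of the path at B3LYP-D3(BJ)/def2-SVP in the gas phase. Single-point energies on the same geometries give a barrier of 39.9 kcal/mol in electronic energy above the minimum at the reactant end of the path at ωB97M-V/def2-TZVP//B3LYP-D3(BJ)/def2-SVP in the gas phase.

That leaves the four things the forecaster committed to. On the height of the climb, the blind forecast of 34.0 kcal/mol for the barrier in electronic energy above the minimum at the reactant end of the path at B3LYP-D3(BJ)/def2-SVP in the gas phase was 3.2 kcal/mol too low. The blind forecast that the two bonds would change together along the path holds: along the path H4-C4 and H4-C6 change together. As for where the top sits, the forecast that the transition state would be central holds: judged by how far the bond changes have come, the transition state is central. Concerning the number of stages: the forecast that the path would run in one stage holds: the path has a single stage.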